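In `[CH:9]#[N+:6][O-:8].COc1ccc(C[C:3]#[CH:2])cc1>>COc1ccc(C[c:3]2[o:8][n:6][cH:9][cH:2]2)cc1`, C9 carries a hydrogen and is triply bonded to N6, which holds the positive formal charge and is joined to O8, the atom with the negative formal charge. In the second reactant, C2 is the terminal carbon of the triple bond and carries a hydrogen, while C3 carries a methylene group, and this group links the alkyne to a benzene ring with a methoxy group para to the link. As drawn, from left to right, this step is a 1,3-dipolar cycloaddition of a nitrile oxide to an alkyne.

As drawn, two bonds form: C9-C2 forms between the two carbons that carry hydrogen, and O8-C3 forms between the oxygen and the carbon that carries the methylene group. These two new bonds close a five-membered ring made of C9, N6, O8, C3 and C2. C9 and N6, C2 and C3, and N6 and O8 stay bonded to each other in that ring. In the drawn ring, C9 lies between N6 and C2, and C3 lies between O8 and C2. The hydrogens on C9 and C2 stay on those carbons. The drawn ring bears no formal charges, and the benzene ring and its methoxy group stand unchanged, joined through the methylene group to C3.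

Throughout, energies are given in electronic energy at B3LYP-D3(BJ)/def2-SVP in the gas phase, unless something else is named, and a barrier is counted from the complex of the two partners, and by bond order is meant the Wiberg bond order in the IAO basis. How long are C9-C2 and O8-C3, and how high is the energy, at a point near the start of the stretch in which they change? 3% into the stretch of the path in which the bonds change, the electronic energy at B3LYP-D3(BJ)/def2-SVP in the gas phase stands at 11.2 kcal/mol above the complex of the two partners; C9-C2 is 2.48 Å long (bond order 0.09), O8-C3 is 2.58 Å long (0.06).

Where does the transition state lie? The transition state lies at 20% of the stretch of the path in which the bonds change. How high does it stand? The calculation gives a 14.8 kcal/mol barrier in electronic energy above the complex of the two partners at B3LYP-D3(BJ)/def2-SVP in the gas phase. Beside it stands a 17.8 kcal/mol barrier in electronic energy above the complex of the two partners at ωB97M-V/def2-TZVP//B3LYP-D3(BJ)/def2-SVP in the gas phase. How far have the forming bonds come at that saddle point? The two forming bonds have made 18% of their change in bond order at the transition state, on average: by that measure (under 40% early, over 60% late) it is early; where it lies on the way, in per cent of the stretch, is another measure.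

Do C9-C2 and O8-C3 change together or one after the other? Along the path C9-C2 changes before O8-C3. C9-C2 is half changed at 39% of the stretch of the path in which the bonds change, and O8-C3 is half changed at 57% of that stretch. The path runs in one stage.

And how do C9-C2 and O8-C3 stand at a point beyond the transition state? 75% into the stretch of the path in which the bonds change, the electronic energy at B3LYP-D3(BJ)/def2-SVP in the gas phase stands at 37.4 kcal/mol below the complex of the two partners; C9-C2 is 1.49 Å long (bond order 1.10), O8-C3 is 1.86 Å long (0.77). At 75% of that stretch the path is not yet at its end: the energy there lies 43.2 kcal/mol above the minimum at the product end of the path. The whole step has a reaction energy in electronic energy between the minima at the two ends of the path at B3LYP-D3(BJ)/def2-SVP in the gas phase that comes to -80.6 kcal/mol.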